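`C[C:2]1=[C:8](c2cccc(C#N)c2)[CH2:5]S[CH2:7]1>>C[c:2]1[c:8](-c2cccc(C#N)c2)[cH:5]s[cH:7]1.[H][H]`

`C[C:2]1=[C:8](Br)[CH2:5]S[CH2:7]1>>C[c:2]1[c:8](Br)[cH:5]s[cH:7]1.[H][H]`

As drawn, from left to right, either reaction is a loss of dihydrogen from a five-membered ring (a 1,4-elimination across the ring).

Much stays the same in the 3-cyanophenyl member and the bromo member. Each starts from a dihydrothiophene, a five-membered ring of four carbons and one sulfur. Going round the ring, the atoms run C2, C8, C5, sulfur, C7 and back to C2. C2 and C8 share the ring's double bond, and C2 carries a methyl group. C5 and C7 are the ring's methylene carbons, one on each side of the sulfur; H5 sits on C5 and H7 on C7. In each reaction the H5-C5 and C7-H7 bonds break and the new H5-H7 bond forms. Within the ring, C8-C2 drops to a single bond, while C5-C8 and C2-C7 each rise to a double bond. The one change is the group on C8. In the 3-cyanophenyl member it is a benzene ring bonded to C8, with the cyano group meta to that bond; in the bromo member it is a bromine atom bonded straight to C8. C8 is bonded to C5, which gives up H5, and to C2, which is bonded to C7, the carbon that gives up H7. The products are dihydrogen and a thiophene that keeps the methyl group on C2 and the member's group on C8.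

The two barriers have the same kind of zero: the reactant at its lowest located minimum; each structure is the one optimised at B3LYP-D3(BJ)/def2-SVP, whatever the level of its energy; all barriers here are electronic energies in the gas phase; two barriers that lie 1.0 kcal/mol or less apart count as too close to call.

At B3LYP-D3(BJ)/def2-SVP the barrier is 59.3 kcal/mol for the 3-cyanophenyl member and 61.9 kcal/mol for the bromo member, a gap of 2.6 kcal/mol with the 3-cyanophenyl member as the lower.

At B3LYP-D3(BJ)/def2-TZVP one finds a barrier of 59.5 kcal/mol for the 3-cyanophenyl member and of 62.2 kcal/mol for the bromo member: the 3-cyanophenyl member has the lower barrier, by 2.7 kcal/mol.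

With the change of level the 3-cyanophenyl member's barrier moves by +0.2 kcal/mol and the bromo member's by +0.3 kcal/mol: the gap (the bromo member's barrier less the 3-cyanophenyl member's) goes from +2.6 kcal/mol to +2.7 kcal/mol and so moves by 0.1 kcal/mol.

Across 245 counted pairs of 213 reactions in this class, the median size of a barrier's move is 0.9 kcal/mol, that of a gap's move 0.1 kcal/mol; 0.2 kcal/mol or less is the move of eight gaps in ten; among the 72 pairs with a called gap at B3LYP-D3(BJ)/def2-SVP the order is the same at B3LYP-D3(BJ)/def2-TZVP for 68, the other way round for none and too close to call for 4; this pair is one of those counted.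

As for a further pair of this class, the gap at B3LYP-D3(BJ)/def2-SVP stands for the gap at B3LYP-D3(BJ)/def2-TZVP, give or take 0.2 kcal/mol in eight cases of ten; a single barrier is another matter: its median move, 0.9 kcal/mol, is at least twice the gap's, 0.1 kcal/mol; how true either level is lies outside these numbers.

Here the gap moves by 0.1 kcal/mol, which is within the allowance of 0.2 kcal/mol; the 3-cyanophenyl member has the lower barrier at B3LYP-D3(BJ)/def2-SVP and at B3LYP-D3(BJ)/def2-TZVP alike: the order holds.

How often such an estimate holds was counted on some computed cases of the class; for further cases it may hold less often.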